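In `N#Cc1cccc([C:1](=[CH2:2])/[CH:6]=[CH:4]\[CH3:9])c1>>N#Cc1cccc(/[C:1]([CH3:2])=[CH:6]/[CH:4]=[CH2:9])c1`, the one group other than hydrogen on the reacting carbons is an aryl ring on C1: a benzene ring joined to C1 through one ring carbon, with a cyano group meta to that junction. C1 is an inner carbon of the chain, bonded on one side to the methylene end C2 and on the other to C6. The remaining chain atoms bear hydrogen alone: C6 and C4 each have one hydrogen, and C9 is a methyl group. The cyano group stands on the ring and on none of the reacting atoms. As drawn, from left to right, this step is a [1,5]-sigmatropic hydrogen shift.

The reactant is a conjugated diene along five carbons, in the order C2, C1, C6, C4, C9. C2 is doubly bonded to C1, C6 is doubly bonded to C4, and C1 and C6 are joined by a single bond. C9 is singly bonded to C4. As drawn, C1 and C9 stand cis across the C4-C6 double bond. H9 starts on the methyl carbon C9, at one end of the chain, and its destination is C2, at the other end. H9-C2 forms and H9-C9 breaks: these are the one bond made and the one bond lost. The carbon skeleton stays as it is, while the double bonds shift along the chain. C9-C4 rises to a double bond, C6-C1 rises to a double bond, C4-C6 drops to a single bond, and C1-C2 drops to a single bond, all in the same step.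

The product is again a conjugated diene, an isomer of the reactant, with its double bonds now between C1 and C6 and between C4 and C9. C9 has become the methylene end, and C2 has become a methyl group on C1. The aryl ring stays on C1, which now bears that ring, the new methyl group and its double bond to C6. As drawn, the aryl ring and C4 stand trans across the C6-C1 double bond.

Energies are electronic, at B3LYP-D3(BJ)/def2-SVP in the gas phase, counted from the minimum at the reactant end of the path; how far a bond has come means the share made of its change in Wiberg bond order between the path's two ends. The step has a barrier of 32.3 kcal/mol and a reaction energy of +0.1 kcal/mol. The saddle point has H9-C2 at 1.43 Å (bond order 0.47) and H9-C9 at 1.43 Å (bond order 0.46). 50%: so far, on the mean, the two forming and breaking bonds have come at the saddle point; over 508 steps of the class, computed alike, the median is 49%, and the middle eight tenths run from 47% to 51%: this step lies at the upper edge of that span, within a point of its end. Cut in two at their median reaction energy, -3.4 kcal/mol, these steps stand so: the half with the lower reaction energies has its saddle points at a median of 49%, the other half at 50%: within a point of each other: in this class the two halves do not part; this step is of the half with the higher reaction energies. Its class beside two others computed alike, in the order of their median reaction energies; each gives that median and the median of how far the bonds have come at the saddle points: a 1,3-dipolar cycloaddition of an azomethine ylide to an alkene, 258 steps: -43.0 kcal/mol, 27%; a Wolff rearrangement, 90 steps: -23.2 kcal/mol, 40%; this step's class, 508 steps: -3.4 kcal/mol, 49%. Within 2 points of the median of this step's class: there lie eight of ten or more of its steps, and so much a next step of the class has to allow for. At the more reliable ωB97M-V/def2-TZVP the median reaction energy for the 1,3-dipolar cycloaddition of an azomethine ylide to an alkene would be about -52 kcal/mol in place of -43.0 kcal/mol. At ωB97M-V/def2-TZVP the median reaction energy for the Wolff rearrangement would be about -33 kcal/mol in place of -23.2 kcal/mol.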